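Start where a bench chemist starts, with the drawing of the starting material: `CC(=O)C(C)(C)[N+](C)(C)[O-]`, or, with labels on the reacting atoms, `CC(=O)[C@:2](C)([CH3:9])[N+:7](C)(C)[O-:5]`. The carbon C2 carries four groups: an acetyl group, a plain methyl group, a second methyl group whose carbon is C9, and the nitrogen N7. That nitrogen has two methyl groups of its own and the oxygen O5. As drawn, N7 bears a formal plus charge and O5 a formal minus charge. Follow the chain of atoms from the oxygen: O5 sits on N7, N7 on C2, C2 on C9, and C9 holds the hydrogen H9.

Now the other end of the arrow. The whole change is `CC(=O)[C@:2](C)([CH3:9])[N+:7](C)(C)[O-:5]>>CC(=O)[C:2](C)=[CH2:9].C[N:7](C)[OH:5]`. Two neutral molecules come out: `[CH2:9]=[C:2](C)C(C)=O`, where the acetyl group stays on C2, and `C[N:7](C)[OH:5]`, where N7 keeps its two methyl groups and O5 now carries the former H9. Reading the two drawings against each other, H9-O5 forms, H9-C9 breaks, C2-N7 breaks, and C9-C2 rises to a double bond. That is one bond made, two broken and one changing its order, all drawn under a single arrow.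

A chemist planning around this step has plain questions. Where along the path does the transition state lie? How high is it? Do the bonds change together or one after the other?

Two conventions are needed for the walk along the path. Barriers are counted from the minimum at the reactant end of the path; unless something else is named they are given in electronic energy, in the gas phase, at B3LYP-D3(BJ)/def2-SVP. For the bonds, the charges are IAO charges and the bond orders are of Wiberg's kind, in the IAO basis.

Begin with where the atoms stand near the start of the stretch that matters: in the calculation, at 1% of the stretch of the path in which the bonds change the electronic energy at B3LYP-D3(BJ)/def2-SVP in the gas phase is 4.2 kcal/mol above the minimum at the reactant end of the path, with H9-O5 at 2.01 Å (bond order 0.04), H9-C9 at 1.10 Å (0.90), C2-N7 at 1.70 Å (0.74).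

The next stop puts the same questions to the molecule. How close is O5 to H9, and what is left of the link between N7 and C2? At 49% of that stretch the energy is 9.0 kcal/mol, with H9-O5 at 1.76 Å (bond order 0.11), H9-C9 at 1.13 Å (0.83), C2-N7 at 2.09 Å (0.47).

Now the top of the climb, and where it sits. In the calculation, the transition state comes at 71% of the stretch of the path in which the bonds change. Judged by how far the bond changes have come, the transition state is central. The climb to that transition state comes out as a barrier of 11.6 kcal/mol in electronic energy above the minimum at the reactant end of the path at B3LYP-D3(BJ)/def2-SVP in the gas phase, set beside a barrier of 23.6 kcal/mol in electronic energy above the minimum at the reactant end of the path at ωB97M-V/def2-TZVP//B3LYP-D3(BJ)/def2-SVP in the gas phase. As for the overall form of the route, the path runs in two stages through a single transition state, with no minimum between them.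

That leaves the question of sequence, which is the one a chemist draws curly arrows for. Take the bond to nitrogen. C2-N7 reaches half of its change at 56% of the stretch of the path in which the bonds change. Now the two bonds at the moving hydrogen. H9-C9 reaches half of its change at 72% of that stretch, and H9-O5 reaches half of its change at 73% of that stretch.

Go back to the top of the climb and compare the three bonds there. At the transition state, C2-N7 is further along than H9-C9, and at the transition state, H9-O5 is less advanced than C2-N7. At the transition state, H9-C9 and H9-O5 are about equally far along.

And over the whole stretch, what do the two bonds at H9 do? Along the path H9-C9 and H9-O5 change together.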